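One pair of starting structures, two paths. Both begin from the diene `C1CC12[CH:1]=[CH:8][CH:9]=[CH:5]2`, a five-membered ring whose carbon between C1 and C5 also belongs to a cyclopropane ring, and from the aldehyde `N#Cc1cccc([CH:6]=[O:2])c1`, a benzene ring that carries a cyano group and the carbonyl group C6-O2. What differs between the paths is their name: one goes by exo, the other by endo. The exo path is drawn as `C1CC12[CH:1]=[CH:8][CH:9]=[CH:5]2.N#Cc1cccc([CH:6]=[O:2])c1>>N#Cc1cccc([C@H:6]2[C@H:1]3C4(CC4)[C@H:5]([CH:9]=[CH:8]3)[O:2]2)c1`. The endo path is drawn as `C1CC12[CH:1]=[CH:8][CH:9]=[CH:5]2.N#Cc1cccc([CH:6]=[O:2])c1>>N#Cc1cccc([C@@H:6]2[C@H:1]3C4(CC4)[C@H:5]([CH:9]=[CH:8]3)[O:2]2)c1`.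

Do the two paths make different bonds? Reading the drawings atom by atom, they do not. The diene end C1 meets the carbonyl carbon, and the diene end C5 meets the carbonyl oxygen: C1-C6 forms and C5-O2 forms. A new six-membered ring closes through C1, C8, C9, C5, O2 and C6. The carbon that carries the cyclopropane ring stays behind as a one-atom bridge between C1 and C5, and a five-membered ring through that bridge carbon, C1, C6, O2 and C5 stands in the product as well. Along the way, C1-C8 drops to a single bond, C9-C5 drops to a single bond, C8-C9 rises to a double bond, and C6-O2 drops to a single bond. The cyano group and the cyclopropane ring are drawn alike on both sides.

Where, then, do the two products part? Only at C6, the carbon that bears the ring with the cyano group: the two products are stereoisomers at that centre. Three questions are open. How do the two transition states compare in the bonds being made? How high is the barrier on each path? And how do the two products compare in energy?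

Take the transition states. On each path the reacting atoms form a ring of six atoms, and the measures to look at are the two new contacts, C1-C6 and C5-O2. How far has each of them come on the exo path, and how far on the endo path? For the progress of these bonds, the bond orders are of Wiberg's kind, in the IAO basis, at B3LYP-D3(BJ)/def2-SVP. Setting the two saddle points side by side, the two paths are about the same in the C1-C6 distance, the C5-O2 distance, the share of its change in bond order that C1-C6 has made and the share of its change in bond order that C5-O2 has made, all at the transition state. And where on its path does each saddle point stand? In the calculation, the transition state is central in both paths.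

Now the heights of the two paths. For the energies that come next, unless something else is named, barriers are counted from the separated molecules and given in electronic energy, in the gas phase, at ωB97M-V/def2-TZVP//B3LYP-D3(BJ)/def2-SVP. From the calculation comes this comparison: going from the endo path to the exo path raises the barrier in electronic energy above the separated molecules at ωB97M-V/def2-TZVP//B3LYP-D3(BJ)/def2-SVP in the gas phase by 1.9 kcal/mol, from 20.0 kcal/mol to 21.9 kcal/mol. With both barriers named, the endo path is favoured over the exo path, of the paths computed.

What of the far side of the two paths, where the stereoisomers lie? Here the reaction energy in electronic energy between the separate, relaxed molecules of the two sides at ωB97M-V/def2-TZVP//B3LYP-D3(BJ)/def2-SVP in the gas phase on the endo path, -7.4 kcal/mol, and that on the exo path, -7.3 kcal/mol, are about the same.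

One question remains: how high are the two barriers with the method that produced the geometries? For that method, the barrier in electronic energy above the separated molecules at B3LYP-D3(BJ)/def2-SVP in the gas phase on the exo path, 19.0 kcal/mol, is higher than that on the endo path, 17.5 kcal/mol.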